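Take a look at the drawing with me and start with what sits on the atoms that will react. Here is the step: `[CH:6]#[N+:8][CH2-:4].C/[CH:2]=[CH:3]\C1OCCO1>>C[C@@H:2]1[CH:6]=[N:8][CH2:4][C@@H:3]1C1OCCO1`. What do you have on the left? That is `[CH:6]#[N+:8][CH2-:4]`, a chain of C6, N8 and C4. C6 carries one hydrogen, N8 in the middle carries the formal plus charge, and C4 is a methylene end with the formal minus charge. And the other partner? That is `C/[CH:2]=[CH:3]\C1OCCO1`, with a double bond between C2 and C3. What sits on C2? A methyl group. What sits on C3? A cyclic acetal. That acetal ring has five members, two of them oxygen atoms, and it stands as drawn on both sides of the arrow. As drawn, from left to right, this step is a 1,3-dipolar cycloaddition of a nitrile ylide to an alkene.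

Now read the right-hand side, `C[C@@H:2]1[CH:6]=[N:8][CH2:4][C@@H:3]1C1OCCO1`. Which bonds are new? Two bonds form, C6-C2 and C4-C3. You can walk the new ring with your finger: C2, C6, N8, C4, C3, and back to C2. C2-C3 drops to a single bond, and C6-N8 drops from a triple to a double bond. The methyl group stays on C2 and the acetal stays on C3. Several questions are open between these two drawings, and you take them as the path brings them.

Two conventions come first. Energies are given in electronic energy at B3LYP-D3(BJ)/def2-SVP in the gas phase and a barrier is counted from the complex of the two partners, unless something else is named. Bond orders are Wiberg bond orders in the IAO basis.

Now set off from the reactant end. Where does the transition state lie? The transition state is reached at 33% of the stretch of the path in which the bonds change. How far have the two forming bonds come there? The two forming bonds have made 24% of their change in bond order at the transition state, on average: by that measure (under 40% early, over 60% late) it is early; where it lies on the way, in per cent of the stretch, is another measure. Which of the two, C6-C2 or C4-C3, has moved further? C6-C2 and C4-C3 are about equally far along at the transition state. How high is that saddle point? The calculation gives a barrier of 9.5 kcal/mol in electronic energy above the complex of the two partners at B3LYP-D3(BJ)/def2-SVP in the gas phase. Right beside it stands a barrier of 10.6 kcal/mol in electronic energy above the complex of the two partners at ωB97M-V/def2-TZVP//B3LYP-D3(BJ)/def2-SVP in the gas phase.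

Now keep your eye on C6 and C2, and on C4 and C3. 52% of the way along the stretch of the path in which the bonds change, the electronic energy at B3LYP-D3(BJ)/def2-SVP in the gas phase lies 4.0 kcal/mol above the complex of the two partners; C6-C2 measures 2.20 Å (bond order 0.50), C4-C3 measures 2.26 Å (0.49). Do these bonds change together or one after the other? Along the path C6-C2 and C4-C3 change together. Along the path the bonds change in one stage.

C6, C2, C4 and C3 are still the atoms to watch. 100% of the way along the stretch of the path in which the bonds change, the electronic energy at B3LYP-D3(BJ)/def2-SVP in the gas phase lies 53.0 kcal/mol below the complex of the two partners; C6-C2 measures 1.63 Å (bond order 0.95), C4-C3 measures 1.73 Å (0.92). The path goes on beyond the point at 100% of that stretch: the energy there is still 13.0 kcal/mol above the minimum at the product end of the path. The step as drawn has a -66.0 kcal/mol reaction energy in electronic energy between the minima at the two ends of the path at B3LYP-D3(BJ)/def2-SVP in the gas phase. B3LYP-D3(BJ)/def2-SVP puts this step's reaction energy too high: on the same geometries ωB97M-V/def2-TZVP gives -73.7 kcal/mol.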